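On the left of `O=[C:1]1[O:5][CH2:6][C@@H:8]1Oc1ccccc1>>O=[C:1]=[CH:8]Oc1ccccc1.[O:5]=[CH2:6]`, C1 carries a doubly bonded oxygen, C8 carries one hydrogen and a phenoxy group attached through its oxygen, and C6 carries two hydrogens.

As drawn, from left to right, this step is a [2+2] cycloreversion of a beta-lactone to a ketene and a carbonyl compound.

The left side is one molecule, `O=[C:1]1[O:5][CH2:6][C@@H:8]1Oc1ccccc1`, a lactone with four atoms in its ring. O5 is the ester oxygen, bonded to the carbonyl carbon C1 and to the methylene carbon C6, and C8 is bonded to both C6 and C1. C8 is the one stereocentre of the lactone, and the ketene has none. The right side is two molecules. One is `O=[C:1]=[CH:8]Oc1ccccc1`, the ketene, which holds C1 and C8 along with the phenoxy group. The other is `[CH2:6]=[O:5]`, formaldehyde, made up of O5, C6 and the two hydrogens of C6. Two bonds of the ring are gone on the product side: C8-C6 breaks and O5-C1 breaks. No bond joins atoms that were apart on the left. C8-C1 rises to a double bond, and C6-O5 rises to a double bond. In the ketene, C1 has a double bond on each side, one to C8 and one to its oxygen.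

Each reaction energy is taken between the separate, relaxed molecules of the two sides; the geometries come from B3LYP-D3(BJ)/def2-SVP and stay the same at both levels; the comparison is of electronic energies in the gas phase. This step's reaction energy is 44.9 kcal/mol at B3LYP-D3(BJ)/def2-SVP and 39.5 kcal/mol at B3LYP-D3(BJ)/def2-TZVP; the shift is -5.4 kcal/mol. In this class, with 167 steps counted, the same change of level shifts the reaction energy by -5.9 kcal/mol in the median, by -7.3 kcal/mol to -5.4 kcal/mol in eight of ten; this step, one of those counted, lies at the upper end of that span. On a further step of the class, the reaction energy at B3LYP-D3(BJ)/def2-TZVP is estimated as the one at B3LYP-D3(BJ)/def2-SVP less 5.9 kcal/mol, allowing 1.4 kcal/mol, as far as that span reaches from the median; such a margin covers the move from one level to the other and says nothing of the error left at the second. Worked on this step, 44.9 kcal/mol less 5.9 kcal/mol makes 39.0 kcal/mol; the calculation at B3LYP-D3(BJ)/def2-TZVP has 39.5 kcal/mol, a gap of 0.5 kcal/mol, inside the margin; taken over unchanged, the value at B3LYP-D3(BJ)/def2-SVP would lie 5.4 kcal/mol from the one at B3LYP-D3(BJ)/def2-TZVP.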